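`C[C:4](N)=[O:9].C[C:2](=O)[O:7]O`

The bonds at stake are O7-C4, C2-O9, C2-O7 and C4-O9 in this reaction: `C[C:4](N)=[O:9].C[C:2](=O)[O:7]O>>C[C:2](=O)[O:9][C@:4](C)(N)[O:7]O`. In this step, as in every member of its class, two carbon-oxygen bonds form, a carbon-oxygen bond breaks and a carbon-oxygen double bond becomes a single bond; the members are steps that start from two molecules, all from a public data set and recomputed here. Of a structure only the changing bonds, and which of them have an atom in common, decide on membership; 10 non-hydrogen atoms is the largest member's size.

One molecule is acetamide: C4 is its carbonyl carbon, double-bonded to O9, and it carries a methyl group and an amino group. The other is peracetic acid: C2 is its carbonyl carbon, bearing a methyl group and a doubly bonded oxygen, and O7 is the peroxide oxygen on C2, joined in turn to the hydroxyl oxygen at the end of the chain. O7-C4 forms, and C2-O7 breaks in the same step, so the peroxide oxygen passes from C2 to the amide carbon C4. C2-O9 forms, and C4-O9 drops to a single bond. At the saddle point C2, O7, C4 and O9 form a ring of four atoms. The product is an open chain in which O9 links C2 and C4. C4 now bears four different groups: the methyl group, the amino group, the acetyloxy group through O9 and the hydroperoxy group through O7.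

Barriers from the separated molecules, in electronic energy, in the gas phase, on geometries optimised at B3LYP-D3(BJ)/def2-SVP. At M06-2X/def2-TZVP this step's barrier is 36.1 kcal/mol, at ωB97M-V/def2-TZVP 34.8 kcal/mol: a move by -1.3 kcal/mol. Over 102 steps of the class, computed alike, that change has a median of -2.1 kcal/mol; its middle eight tenths run from -3.4 kcal/mol to -1.1 kcal/mol: this step lies inside that span. For a next step of this class computed alike, add the class's median to its barrier at M06-2X/def2-TZVP and allow 1.3 kcal/mol either way for the barrier at ωB97M-V/def2-TZVP: the sum lay that near in eight of ten or more of the steps counted. This step's own two misses: 1.3 kcal/mol with nothing added, 0.8 kcal/mol with the median added (34.0 kcal/mol against 34.8 kcal/mol); the second is within the allowance. This step is itself among the 102 steps counted.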